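The structures as drawn show one place of difference. The alkyne `[CH:8]#[C:3]c1ccco1` carries a 2-furyl group on C3, and the alkyne `[CH:8]#[C:3]C#N` carries a cyano group on that same atom. Each meets `[CH2:1]=[C:5]=O`, whose central carbon is C5 and whose methylene end is C1. The other alkyne carbon, C8, bears a hydrogen in both.

What happens to these atoms? For the 2-furyl member the reaction as drawn is `O=[C:5]=[CH2:1].c1coc([C:3]#[CH:8])c1>>O=[C:5]1[CH2:1][CH:8]=[C:3]1c1ccco1`. C1-C8 forms and C5-C3 forms. C1-C5 drops to a single bond, and C3-C8 drops to a double bond. The product `O=C1CC=C1c1ccco1` holds a four-membered ring, and the cyano member closes the same ring in `N#CC1=CCC1=O`. The varied group stands on an atom that gains a bond.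

What should that group do to the barrier? The forecaster reasoned that C5 would be the electrophilic site and that the alkyne would give electrons to it. It expected the 2-furyl group to feed electrons into the triple bond and to make C3 a better donor. The cyano group should pull electron density out of the triple bond and should leave C3 a poorer partner. The forecaster concluded that the 2-furyl member would have the lower barrier and guessed a size for the gap.

What follows is electronic energy at ωB97M-V/def2-TZVP on geometries from B3LYP-D3(BJ)/def2-SVP in the gas phase wherever nothing else is named, with each barrier counted from the separated molecules. The blind forecast that the 2-furyl member would have the lower barrier holds: the barrier in electronic energy above the separated molecules at ωB97M-V/def2-TZVP//B3LYP-D3(BJ)/def2-SVP in the gas phase for the cyano member, 34.8 kcal/mol, is higher than that for the 2-furyl member, 31.2 kcal/mol. The size of the gap comes next: the blind forecast of 4.0 kcal/mol for the gap by which the 2-furyl member would lie below the other, both barriers taken in electronic energy above the separated molecules at ωB97M-V/def2-TZVP//B3LYP-D3(BJ)/def2-SVP in the gas phase, came out 0.4 kcal/mol too large, which counts as a hit. Side by side, the barrier in electronic energy above the separated molecules at ωB97M-V/def2-TZVP//B3LYP-D3(BJ)/def2-SVP in the gas phase of the 2-furyl member lies 3.6 kcal/mol below that of the cyano member.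

What do the two transition states look like? By bond order is meant the Wiberg bond order in the IAO basis, at B3LYP-D3(BJ)/def2-SVP. The group sits on C3. The bond to ask about now is C5-C3, the new bond at that atom. The share of its change in bond order that C5-C3 has made at the transition state of the cyano member, 31%, is smaller than that at the transition state of the 2-furyl member, 57%. The remaining new bond is C1-C8, at the carbon that bears the hydrogen. The share of its change in bond order that C1-C8 has made at the transition state of the 2-furyl member, 28%, is smaller than that at the transition state of the cyano member, 37%. Within the 2-furyl member, at the transition state of the 2-furyl member, C1-C8 is less advanced than C5-C3.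

How do the two new bonds compare when viewed as a pair? The mean share of their change in bond order that the two forming bonds have made at the transition state of the 2-furyl member, 42%, is larger than that at the transition state of the cyano member, 34%.

How evenly do they change? The synchronicity at the transition state of the 2-furyl member, 0.65, is smaller than that at the transition state of the cyano member, 0.92.

Where on the path does each transition state lie? The transition state of the cyano member is early, and the transition state of the 2-furyl member is central.

Where does each step end? The reaction energy in electronic energy between the separate, relaxed molecules of the two sides at ωB97M-V/def2-TZVP//B3LYP-D3(BJ)/def2-SVP in the gas phase for the 2-furyl member, -41.1 kcal/mol, is lower than that for the cyano member, -38.9 kcal/mol.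

And the new bond C5-C3, how does its share of change go with the barrier in this pair?

In this pair the lower barrier in electronic energy above the separated molecules at ωB97M-V/def2-TZVP//B3LYP-D3(BJ)/def2-SVP in the gas phase goes with the larger share of its change in bond order that C5-C3 has made at the transition state.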